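Student: What is the barrier of this step, and is it one number or several?

Tutor: Begin with the drawing, `[CH:7]#[N+:8][NH-:9].Cc1cccc(/[CH:2]=[N:5]/C)c1>>Cc1cccc([C@@H:2]2[NH:9][N:8]=[CH:7][N:5]2C)c1`, and look at what sits on the reacting atoms. On the left, C7 carries one hydrogen and is joined to N8, and N8 is joined to N9, which also carries one hydrogen. N8 bears the formal positive charge and N9 the formal negative charge. In the other molecule, C2 carries a hydrogen and a benzene ring with a methyl group on it, while N5 carries a methyl group. C2 and N5 are joined by a double bond as drawn. Two bonds form, C7-N5 and N9-C2, while N5-C2 drops to a single bond and C7-N8 drops from a triple to a double bond. The product holds a ring of five atoms: C2, N9, N8, C7 and N5. As drawn, from left to right, this step is a 1,3-dipolar cycloaddition of a nitrile imine to an imine.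

Several things are open now. How high is the saddle point between these two ends? From which starting point is that height counted? How far does it move when the level of theory changes on the same geometries? And what does a continuum solvent do to it?

To begin, energies are given in electronic energy at ωB97M-V/def2-TZVP//B3LYP-D3(BJ)/def2-SVP in the gas phase, unless something else is named, and a barrier is counted from the separated molecules. The step then has a barrier in electronic energy above the separated molecules at ωB97M-V/def2-TZVP//B3LYP-D3(BJ)/def2-SVP in the gas phase that comes to 5.9 kcal/mol. That is one correct answer to your question. The two molecules also form a complex at the reactant end of the path, and that complex is a second place to count from. From there, the same saddle point carries a barrier in electronic energy above the complex of the two partners at ωB97M-V/def2-TZVP//B3LYP-D3(BJ)/def2-SVP in the gas phase that comes to 11.0 kcal/mol. Both numbers belong to one structure. How far apart do the two zeros lie? Counted from the complex of the two partners the barrier in electronic energy at B3LYP-D3(BJ)/def2-SVP in the gas phase is 6.3 kcal/mol higher than counted from the separated molecules. Keep basis-set superposition in mind: with a double-zeta basis, partners that sit close use each other's basis functions, so the complex and the saddle point both come out a few kcal/mol too low relative to the separated molecules.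

Next, keep the geometries and change only the method behind the energy. Side by side, the barrier in electronic energy above the separated molecules in the gas phase, always with the saddle point and the minima on both sides as optimised at B3LYP-D3(BJ)/def2-SVP, comes to 3.3 kcal/mol at B3LYP-D3(BJ)/def2-SVP, 4.9 kcal/mol at M06-2X/6-31G(d), 3.3 kcal/mol at PBE0-D3(BJ)/def2-SVP, 8.1 kcal/mol at ωB97X-D/def2-TZVP and 5.9 kcal/mol at ωB97M-V/def2-TZVP. Each of these can also be held against the level that produced the geometries. For the first comparison, set against B3LYP-D3(BJ)/def2-SVP, M06-2X/6-31G(d)//B3LYP-D3(BJ)/def2-SVP raises the barrier, counted from the separated molecules, by 1.6 kcal/mol, both in electronic energy in the gas phase. In the second, set against B3LYP-D3(BJ)/def2-SVP, PBE0-D3(BJ)/def2-SVP//B3LYP-D3(BJ)/def2-SVP moves the barrier, counted from the separated molecules, by 0.0 kcal/mol, which counts as about the same, both in electronic energy in the gas phase. In the third, set against B3LYP-D3(BJ)/def2-SVP, ωB97X-D/def2-TZVP//B3LYP-D3(BJ)/def2-SVP raises the barrier, counted from the separated molecules, by 4.8 kcal/mol, both in electronic energy in the gas phase.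

The medium comes last, with two solvents, each in two continuum models. For acetonitrile, going from the gas phase to a conductor-like polarizable continuum model of acetonitrile at B3LYP-D3(BJ)/def2-SVP, in electronic energy, raises the barrier, counted from the separated molecules, by 3.0 kcal/mol. With its second model, going from the gas phase to the SMD (solvation model based on density) continuum model of acetonitrile at B3LYP-D3(BJ)/def2-SVP, in electronic energy, raises the barrier, counted from the separated molecules, by 1.6 kcal/mol. For toluene, going from the gas phase to a conductor-like polarizable continuum model of toluene at B3LYP-D3(BJ)/def2-SVP, in electronic energy, raises the barrier, counted from the separated molecules, by 1.6 kcal/mol. With its second model, going from the gas phase to the SMD (solvation model based on density) continuum model of toluene at B3LYP-D3(BJ)/def2-SVP, in electronic energy, moves the barrier, counted from the separated molecules, by 0.5 kcal/mol, which counts as about the same.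

And where does the step lead? The step shows a reaction energy in electronic energy between the minima at the two ends of the path at B3LYP-D3(BJ)/def2-SVP in the gas phase that comes to -49.5 kcal/mol. It also shows a reaction energy in electronic energy between the minima at the two ends of the path at ωB97M-V/def2-TZVP//B3LYP-D3(BJ)/def2-SVP in the gas phase that comes to -56.1 kcal/mol.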